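Let us put both molecules on the board and read them as drawn. The first is `COC(=O)[N-:6][N+:4](C)=[CH2:9]`. N6 carries the formal negative charge and sits next to the carbonyl carbon of a methyl carbamate group. N4 carries the formal positive charge, bears a methyl group, and is double-bonded to the methylene carbon C9. The three atoms C9, N4 and N6 stand in a row, with the reacting ends at C9 and N6.

The second molecule is `Br[C:2]#[CH:8]`. Its triple bond joins C2, which bears the bromine, and C8, which bears a hydrogen.

The product is `COC(=O)[N:6]1[N:4](C)[CH2:9][CH:8]=[C:2]1Br`, a five-membered ring. We can trace the changes atom by atom. C9-C8 forms, and N6-C2 forms, so the methylene end meets the hydrogen-bearing carbon and the carbamate nitrogen meets the brominated carbon. C9-N4 drops to a single bond. In the drawing the triple bond between C8 and C2 is left as a double bond inside the ring, with the bromine still on C2. The formal charges on N4 and N6 are gone in the product.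

All structures we discuss, the saddle point and the minima on both sides, were optimised at B3LYP-D3(BJ)/def2-SVP, and every other level we name is a single point on those structures. Before any energy goes on the board we fix our convention: unless something else is named, an energy here is an electronic energy at B3LYP-D3(BJ)/def2-SVP in the gas phase, and a barrier is counted from the separated molecules.

How high is the climb to the saddle point? With the geometry's own level we obtain a barrier of 5.1 kcal/mol in electronic energy above the separated molecules at B3LYP-D3(BJ)/def2-SVP in the gas phase. And what is released on closing the ring? There the calculation finds a -65.0 kcal/mol reaction energy in electronic energy between the separate, relaxed molecules of the two sides at B3LYP-D3(BJ)/def2-SVP in the gas phase.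

Now the question for today: what does the same saddle point give at the other levels? We begin by keeping the name of the method and changing the basis set, where we read a barrier of 8.1 kcal/mol in electronic energy above the separated molecules at B3LYP-D3(BJ)/def2-TZVP//B3LYP-D3(BJ)/def2-SVP in the gas phase. Against our starting number, in electronic energy in the gas phase, the change from B3LYP-D3(BJ)/def2-SVP to B3LYP-D3(BJ)/def2-TZVP//B3LYP-D3(BJ)/def2-SVP raises the barrier, counted from the separated molecules, by 3.0 kcal/mol. The ring closure comes with a -57.3 kcal/mol reaction energy in electronic energy between the separate, relaxed molecules of the two sides at B3LYP-D3(BJ)/def2-TZVP//B3LYP-D3(BJ)/def2-SVP in the gas phase.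

Next on the board is PBE0-D3(BJ)/def2-TZVP, for which we write a barrier of 7.0 kcal/mol in electronic energy above the separated molecules at PBE0-D3(BJ)/def2-TZVP//B3LYP-D3(BJ)/def2-SVP in the gas phase. Here in electronic energy in the gas phase, the change from B3LYP-D3(BJ)/def2-SVP to PBE0-D3(BJ)/def2-TZVP//B3LYP-D3(BJ)/def2-SVP raises the barrier, counted from the separated molecules, by 1.9 kcal/mol. For the two sides of the reaction we note a -67.1 kcal/mol reaction energy in electronic energy between the separate, relaxed molecules of the two sides at PBE0-D3(BJ)/def2-TZVP//B3LYP-D3(BJ)/def2-SVP in the gas phase.

That leaves M06-2X/def2-TZVP, with a barrier of 10.6 kcal/mol in electronic energy above the separated molecules at M06-2X/def2-TZVP//B3LYP-D3(BJ)/def2-SVP in the gas phase. Its ring closure has a -60.3 kcal/mol reaction energy in electronic energy between the separate, relaxed molecules of the two sides at M06-2X/def2-TZVP//B3LYP-D3(BJ)/def2-SVP in the gas phase. As for the difference from where we started, in electronic energy in the gas phase, the change from B3LYP-D3(BJ)/def2-SVP to M06-2X/def2-TZVP//B3LYP-D3(BJ)/def2-SVP raises the barrier, counted from the separated molecules, by 5.5 kcal/mol.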